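`COC(=O)[C:2]#[N+:1][S-:5].O=C(c1ccco1)[CH:3]=[CH2:9]`

Start with what hangs on the reacting atoms. A methyl ester sits on C2, at one end of the chain C2, N1, S5. N1 carries the formal positive charge and S5 the formal negative charge. On the other molecule, C3 bears a ketone that leads to a furan ring, and C9 is a bare methylene end of the double bond.

The reaction as drawn is `COC(=O)[C:2]#[N+:1][S-:5].O=C(c1ccco1)[CH:3]=[CH2:9]>>COC(=O)[C:2]1=[N:1][S:5][CH2:9][C@H:3]1C(=O)c1ccco1`.

The step drawn here, read from left to right, is a 1,3-dipolar cycloaddition of a nitrile sulfide to an alkene.

The new bonds are C2-C3 and S5-C9. C3-C9 drops to a single bond, and C2-N1 is drawn as a double bond in the product. The product holds a five-membered ring, with the ester and the ketone on neighbouring ring carbons.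

The forecaster reasoned that the nitrile sulfide was an intrinsically reactive dipole. It reasoned that the alkene was strongly activated by the furyl carbonyl. Both features should make the step easy, and some cost from the adjacent ester and ketone should keep the barrier from vanishing. The forecaster expected the reaction to release energy. It reasoned that two new single bonds would replace two pi bonds, and that one of those would be the weak pi bond of an unstable dipole. The forecaster thought that a conjugated five-membered ring would help. It argued that the carbon-sulfur bond would leave the energy release somewhat smaller than for an oxygen analogue.

The level is ωB97M-V/def2-TZVP//B3LYP-D3(BJ)/def2-SVP in the gas phase and the energies are given in electronic energy, unless something else is named; a barrier is counted from the separated molecules.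

The step faces a barrier in electronic energy above the separated molecules at ωB97M-V/def2-TZVP//B3LYP-D3(BJ)/def2-SVP in the gas phase that comes to 2.3 kcal/mol.

The blind forecast of 11.0 kcal/mol for the barrier in electronic energy above the separated molecules at ωB97M-V/def2-TZVP//B3LYP-D3(BJ)/def2-SVP in the gas phase was 8.7 kcal/mol too high.

Zero-point energy comes in next, with a barrier in electronic energy with zero-point energy above the separated molecules at ωB97M-V/def2-TZVP//B3LYP-D3(BJ)/def2-SVP in the gas phase that comes to 3.1 kcal/mol. Enthalpy brings a barrier in enthalpy above the separated molecules at ωB97M-V/def2-TZVP//B3LYP-D3(BJ)/def2-SVP in the gas phase that comes to 2.8 kcal/mol. Free energy is the next kind, and there the step shows a barrier in free energy (harmonic, 1 atm) above the separated molecules at ωB97M-V/def2-TZVP//B3LYP-D3(BJ)/def2-SVP in the gas phase that comes to 15.2 kcal/mol.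

The treatment of low modes after Grimme gives each vibration an entropy between that of a harmonic oscillator and that of a free rotor, closer to the rotor the softer the vibration, and it leaves zero-point energy and enthalpy harmonic.

With that treatment the step shows a barrier in free energy (low modes after Grimme, 1 atm) above the separated molecules at ωB97M-V/def2-TZVP//B3LYP-D3(BJ)/def2-SVP in the gas phase that comes to 16.8 kcal/mol. A change of standard state gives a barrier in free energy (harmonic, 1 M) above the separated molecules at ωB97M-V/def2-TZVP//B3LYP-D3(BJ)/def2-SVP in the gas phase that comes to 13.3 kcal/mol. With the low modes after Grimme, the same change gives a barrier in free energy (low modes after Grimme, 1 M) above the separated molecules at ωB97M-V/def2-TZVP//B3LYP-D3(BJ)/def2-SVP in the gas phase that comes to 14.9 kcal/mol.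

Now to where the step leads. The path ends with a reaction energy of -48.4 kcal/mol in electronic energy between the minima at the two ends of the path at ωB97M-V/def2-TZVP//B3LYP-D3(BJ)/def2-SVP in the gas phase. The same two minima show a reaction energy of -37.2 kcal/mol in electronic energy between the minima at the two ends of the path at B3LYP-D3(BJ)/def2-SVP in the gas phase. The two sides, taken apart, show a reaction energy of -57.5 kcal/mol in electronic energy between the separate, relaxed molecules of the two sides at ωB97M-V/def2-TZVP//B3LYP-D3(BJ)/def2-SVP in the gas phase.

The blind forecast of -50.0 kcal/mol for the reaction energy in electronic energy between the separate, relaxed molecules of the two sides at ωB97M-V/def2-TZVP//B3LYP-D3(BJ)/def2-SVP in the gas phase was 7.5 kcal/mol too high.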